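`CO[C:9](=[CH2:1])/[CH:3]=[CH:2]/COC/[CH:8]=[CH:6]/C(F)(F)F`

C1-C6 and C2-C8 are the two bonds to be made in `CO[C:9](=[CH2:1])/[CH:3]=[CH:2]/COC/[CH:8]=[CH:6]/C(F)(F)F>>CO[C:9]1=[CH:3][C@H:2]2COC[C@@H:8]2[C@@H:6](C(F)(F)F)[CH2:1]1`. C1-C9, C3-C2 and C6-C8 each drop to a single bond, and C9-C3 rises to a double bond. As drawn, from left to right, this step is an intramolecular Diels-Alder reaction. The methoxy group stands on C9 and the trifluoromethyl group on C6. The product carries a six-membered carbon ring fused to a five-membered ring that holds the ether oxygen. At the saddle point the ring fusion is trans.

How high is the barrier of this step, and what does that one number mean? Does it stay put when the kind of energy changes? Does it stay put when the level changes? A height means nothing until its terms are named. Unless something else is named, an energy here is an electronic energy at ωB97M-V/def2-TZVP on geometries from B3LYP-D3(BJ)/def2-SVP in the gas phase, and a barrier is counted from the reactant at its lowest located minimum. On those terms, the calculation arrives at a barrier in electronic energy above the reactant at its lowest located minimum at ωB97M-V/def2-TZVP//B3LYP-D3(BJ)/def2-SVP in the gas phase that comes to 28.3 kcal/mol.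

Is that bare electronic energy the right number to quote? With zero-point motion counted, the saddle point stands at a barrier in electronic energy with zero-point energy above the reactant at its lowest located minimum at ωB97M-V/def2-TZVP//B3LYP-D3(BJ)/def2-SVP in the gas phase that comes to 28.9 kcal/mol. Enthalpy comes next, with a barrier in enthalpy above the reactant at its lowest located minimum at ωB97M-V/def2-TZVP//B3LYP-D3(BJ)/def2-SVP in the gas phase that comes to 27.7 kcal/mol. The free energy of activation is the difference in free energy, enthalpy minus temperature times entropy, between the saddle point and the reactant. The harmonic treatment yields a barrier in free energy (harmonic, 1 atm) above the reactant at its lowest located minimum at ωB97M-V/def2-TZVP//B3LYP-D3(BJ)/def2-SVP in the gas phase that comes to 32.5 kcal/mol. What does the handling of the low modes change? Here the step has a barrier in free energy (low modes after Grimme, 1 atm) above the reactant at its lowest located minimum at ωB97M-V/def2-TZVP//B3LYP-D3(BJ)/def2-SVP in the gas phase that comes to 31.1 kcal/mol. And the standard state? The harmonic treatment now gives a barrier in free energy (harmonic, 1 M) above the reactant at its lowest located minimum at ωB97M-V/def2-TZVP//B3LYP-D3(BJ)/def2-SVP in the gas phase that comes to 32.5 kcal/mol. The handling of the low modes now gives a barrier in free energy (low modes after Grimme, 1 M) above the reactant at its lowest located minimum at ωB97M-V/def2-TZVP//B3LYP-D3(BJ)/def2-SVP in the gas phase that comes to 31.1 kcal/mol.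

The structures can stay while the level changes. What does each level give? On the geometries optimised at B3LYP-D3(BJ)/def2-SVP, the saddle point's and those of the minima on both sides, the barrier in electronic energy above the reactant at its lowest located minimum in the gas phase comes to 22.7 kcal/mol at B3LYP-D3(BJ)/def2-SVP, 24.5 kcal/mol at M06-2X/6-31G(d), 23.4 kcal/mol at PBE0-D3(BJ)/def2-TZVP, 28.6 kcal/mol at ωB97X-D/6-311+G(d,p) and 28.3 kcal/mol at ωB97M-V/def2-TZVP. Each level can then be set against the level of the geometry. Here, in electronic energy in the gas phase, the change from B3LYP-D3(BJ)/def2-SVP to M06-2X/6-31G(d)//B3LYP-D3(BJ)/def2-SVP raises the barrier, counted from the reactant at its lowest located minimum, by 1.8 kcal/mol. Next, in electronic energy in the gas phase, the change from B3LYP-D3(BJ)/def2-SVP to PBE0-D3(BJ)/def2-TZVP//B3LYP-D3(BJ)/def2-SVP moves the barrier, counted from the reactant at its lowest located minimum, by 0.7 kcal/mol, which counts as about the same. Then, in electronic energy in the gas phase, the change from B3LYP-D3(BJ)/def2-SVP to ωB97X-D/6-311+G(d,p)//B3LYP-D3(BJ)/def2-SVP raises the barrier, counted from the reactant at its lowest located minimum, by 5.8 kcal/mol.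

Where does the step lead?

The step shows a reaction energy in electronic energy between the minima at the two ends of the path at B3LYP-D3(BJ)/def2-SVP in the gas phase that comes to -31.9 kcal/mol. It also shows a reaction energy in electronic energy between the minima at the two ends of the path at ωB97M-V/def2-TZVP//B3LYP-D3(BJ)/def2-SVP in the gas phase that comes to -35.5 kcal/mol.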